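`CN1[CH2:3][C:7](Cl)=[C:9](C)[CH2:5]1`

Chlorine sits on C7 and a methyl group on C9 in `CN1[CH2:3][C:7](Cl)=[C:9](C)[CH2:5]1`, the two ends of the ring's double bond. C3 is the methylene carbon next to C7, C5 the methylene carbon next to C9, and the ring nitrogen joining them carries a methyl group. That reactant is a single molecule, a dihydropyrrole: a five-membered ring with one nitrogen. The product side holds two molecules, the pyrrole `Cn1[cH:3][c:7](Cl)[c:9](C)[cH:5]1` and dihydrogen `[H][H]`. The step drawn here, read from left to right, is a loss of dihydrogen from a five-membered ring (a 1,4-elimination across the ring). Note to self: the new bond is H3-H5, joining one hydrogen from C3 with one from C5. Gone are H3-C3 and C5-H5: two bonds break and one forms. On the product side C3 and C5 each carry one hydrogen, where the reactant has two on each. In the drawing, C3-C7 rises to a double bond, C9-C5 rises to a double bond, and C7-C9 drops to a single bond. The class is one in which one molecule becomes two; a single level serves throughout, B3LYP-D3(BJ)/def2-SVP in the gas phase, for geometries and harmonic frequencies too; for both reaction energies the reactant side's energy is taken off the product side's: a difference between the separate, relaxed molecules of the two sides. The electronic reaction energy of this step, 8.2 kcal/mol, becomes 0.4 kcal/mol with zero-point energy: the correction amounts to -7.8 kcal/mol. Every vibration keeps some energy even at absolute zero, its zero-point energy; one molecule ends as two, so some vibrations have turned into free motion, and the product side holds less zero-point energy. Over all 8,144 computed steps in which one molecule becomes two, whatever their class, none larger than 24 non-hydrogen atoms, the median correction is -3.8 kcal/mol, four in five from -5.0 kcal/mol to -2.4 kcal/mol; for any such step of a class not counted here: take 3.8 kcal/mol off its electronic reaction energy; margin 1.4 kcal/mol. The 210 steps counted for this class have their median correction at -7.7 kcal/mol, and four in five of the corrections lie between -8.9 kcal/mol and -7.6 kcal/mol; this step's own correction lies inside that range. For a further step of the class: take 7.7 kcal/mol off its electronic reaction energy to obtain the one with zero-point energy; margin 1.2 kcal/mol (how far that range reaches from its median); such a margin covers the correction alone and says nothing of how accurate either reaction energy is. Here the rule by the count of molecules yields 4.4 kcal/mol and the calculation 0.4 kcal/mol: a gap of 4.0 kcal/mol, outside that rule's margin of 1.4 kcal/mol. By the class's median, 8.2 kcal/mol less 7.7 kcal/mol, the estimate for this step is 0.5 kcal/mol: a gap of 0.1 kcal/mol to the computed 0.4 kcal/mol, inside the class's margin of 1.2 kcal/mol; on this step the class's rule is the closer of the two.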